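In the reaction as drawn, `C[C:1](=[O:9])[SiH2:3]c1ccc(Br)cc1>>C[C:1][O:9][SiH2:3]c1ccc(Br)cc1`, the carbonyl carbon C1 carries a methyl group, a double bond to O9 and a single bond to the silicon atom Si3. As drawn, from left to right, this step is a 1,2-shift of silicon from carbon to oxygen in an acylsilane. Si3 carries two hydrogens and a para-bromophenyl group. In that group the bromine stands on the ring carbon opposite the point of attachment. The reactant is a neutral molecule in which an acetyl group, made up of the methyl carbon, C1 and O9, is attached to silicon. O9 is a terminal oxygen with C1 as its sole neighbour. C1 has three neighbours: the methyl carbon, O9 and Si3. Si3 has four neighbours: C1, the two hydrogens and the ring carbon. The three reacting atoms form a chain with C1 at its centre, and O9 and Si3 share C1 as a common neighbour, with no bond between them in the reactant. Three bonds change between these atoms. Si3-O9 forms as a new bond. Si3-C1 breaks. C1-O9 drops to a single bond. The methyl group, the two hydrogens and the para-bromophenyl group keep their attachments throughout. The product is a neutral isomer of the reactant, and what is new in it is the silicon-oxygen link: O9 now bridges C1 and Si3, Si3 bears O9 in the place of C1, and C1 bears the methyl group and O9 and nothing else, as a two-coordinate carbene carbon. In this class one molecule passes through the saddle point; level, geometries and harmonic frequencies: B3LYP-D3(BJ)/def2-SVP, gas phase; both barriers count from the reactant at its lowest located minimum. Vibrations keep half a quantum each even at absolute zero: the zero-point energy; its change on the way to the saddle point goes into the barrier. This reaction's barrier: 34.8 kcal/mol in electronic energy, 34.1 kcal/mol with zero-point energy; the correction is -0.7 kcal/mol. 81 reactions of the class are counted: their median correction is -0.7 kcal/mol, and four of five run from -1.1 kcal/mol to -0.4 kcal/mol. What to try on a further reaction of the class: take off 0.7 kcal/mol, allow a margin of 0.4 kcal/mol; at least four cases in five stayed inside that. 34.8 kcal/mol less 0.7 kcal/mol leaves 34.1 kcal/mol; computed: 34.1 kcal/mol; the gap, 0.0 kcal/mol, lies inside the margin.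

How often such an estimate holds was counted on some computed cases of the class; for further cases it may hold less often.

With the geometries unchanged, a better level, ωB97M-V/def2-TZVP, gives this step an electronic barrier of 27.1 kcal/mol.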